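`O=[N+]([O-])c1cccc([C:3]([CH:2]=[CH2:4])=[N+:1]=[N-:7])c1`

A diazo group, a vinyl group and an aryl ring carrying a nitro group all sit on one carbon, C3: `O=[N+]([O-])c1cccc([C:3]([CH:2]=[CH2:4])=[N+:1]=[N-:7])c1>>O=[N+]([O-])c1cccc([C:3]2=[CH:2][CH2:4][N:7]=[N:1]2)c1`. As drawn, from left to right, this step is a 1,5-electrocyclisation of a vinyldiazo compound to a 3H-pyrazole.

Take the groups on C3 in turn. In the diazo group, N1 is the inner nitrogen, bonded to C3 and bearing the formal plus charge, and N7 is the outer nitrogen, bearing the formal minus charge. In the vinyl group, C2 is the inner carbon, bonded to C3 and bearing one hydrogen, and C4 is the methylene end, bearing two hydrogens. The aryl ring is a benzene ring with its nitro group meta to C3, and that group sits on none of the reacting atoms. Five atoms therefore make up an open chain: N7, N1, C3, C2 and C4. N7 has no bonded partner other than N1, and C4 has no substituent other than its two hydrogens.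

The step joins the two ends of that chain. C4-N7 is the new bond, and it is the one bond that forms; nothing breaks as drawn, and no atom leaves. C4-C2 and C3-N1 drop to single bonds, and C2-C3 rises to a double bond. The product holds a new five-membered ring with both nitrogens in it. C4 is now a ring methylene bonded to N7, and the plus and minus of the diazo group are gone. The aryl ring and its nitro group stand on C3 in the product as they do in the starting material.

Geometries from B3LYP-D3(BJ)/def2-SVP; on them electronic energies in the gas phase, barriers from the reactant at its lowest located minimum. This step's barrier is 23.9 kcal/mol at B3LYP-D3(BJ)/def2-SVP and 23.9 kcal/mol at B3LYP-D3(BJ)/def2-TZVP: it moves by 0.0 kcal/mol. In its class, 54 steps computed alike, the same change comes to 0.0 kcal/mol in the median and to between -0.8 kcal/mol and +0.2 kcal/mol in eight of ten: this step lies inside that span. The class's median move, 0.0 kcal/mol, is small: what counts on a next step of this class computed alike is the allowance: the barrier at B3LYP-D3(BJ)/def2-SVP with the median added came within 0.8 kcal/mol of the barrier at B3LYP-D3(BJ)/def2-TZVP in eight of ten or more of these steps. For this step too the sum came within the allowance: 23.9 kcal/mol, 0.0 kcal/mol from its barrier at B3LYP-D3(BJ)/def2-TZVP; with nothing added the two barriers lie 0.0 kcal/mol apart; this step is itself among the 54 steps counted.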